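In `c1coc(-c2ccc[n:7][c:3]2[N:2]=[N+:9]=[N-:4])c1`, a pyridine ring carries an azido group on C3, and the two ring neighbours of C3 are the ring nitrogen N7 and a carbon bearing a furan ring, attached through a furan carbon adjacent to the furan oxygen. The whole step as drawn is `c1coc(-c2ccc[n:7][c:3]2[N:2]=[N+:9]=[N-:4])c1>>c1coc(-c2ccc[n:7]3[n:4][n:9][n:2][c:3]23)c1`. As drawn, from left to right, this step is an azide-tetrazole ring closure. The azido group is a chain of three nitrogen atoms: N2 is bonded to C3, N9 stands in the middle with a formal positive charge, and N4 is the terminal atom with a formal negative charge. N7 has its two ring neighbours and bears no substituent. The product, `c1coc(-c2ccc[n:7]3[n:4][n:9][n:2][c:3]23)c1`, is a bicyclic molecule with the furan ring on the carbon adjacent to C3. Its new bond is N7-N4, the one bond that forms, and no bond is drawn as breaking. N7-N4 closes a five-membered ring of N7, N4, N9, N2 and C3, which holds four nitrogen atoms and one carbon and shares N7 and C3 with the six-membered ring. The product drawing carries no formal charges. C3-N2 gains double-bond character. The comparison is of electronic energies in the gas phase; by reaction energy is meant the difference between the reactant and the product, each at its lowest located minimum; only the level of the energy changes: the geometries are those of B3LYP-D3(BJ)/def2-SVP. At B3LYP-D3(BJ)/def2-SVP this step's reaction energy is -1.7 kcal/mol; at ωB97M-V/def2-TZVP it is -7.0 kcal/mol, a shift of -5.3 kcal/mol. For this class (401 counted steps), the median shift is -5.7 kcal/mol and eight of ten fall between -6.2 kcal/mol and -5.1 kcal/mol; this step, one of those counted, lies inside that span. As to a further step of the class, the class's rule gives its reaction energy at ωB97M-V/def2-TZVP as the one at B3LYP-D3(BJ)/def2-SVP less 5.7 kcal/mol, give or take 0.6 kcal/mol, that span's farthest reach from its median; what the margin covers is the shift's spread among the counted steps, not the error of either level. On this step: -1.7 kcal/mol less 5.7 kcal/mol gives -7.4 kcal/mol, against -7.0 kcal/mol at ωB97M-V/def2-TZVP, a gap of 0.4 kcal/mol, inside the margin.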